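`CNC(=O)[C@H]1C[C@@H:4]2[CH:5]=[CH:1][C@@:9]1(C(=O)OC)[C:2](=O)[O:8]2`

C9-C2 and C4-O8 are the two bonds that break in `CNC(=O)[C@H]1C[C@@H:4]2[CH:5]=[CH:1][C@@:9]1(C(=O)OC)[C:2](=O)[O:8]2>>CNC(=O)[C@H]1C[CH:4]=[CH:5][CH:1]=[C:9]1C(=O)OC.O=[C:2]=[O:8]`. The step drawn here, read from left to right, is a retro-Diels-Alder loss of carbon dioxide from the bicyclic adduct of a 2-pyrone and an alkene.

What is the reactant? Its core is a six-membered carbocycle of C9, C1, C5, C4, a methylene carbon and a methine carbon. A lactone unit of C2 and O8 links C9 to C4: C2 carries a carbonyl oxygen and is bound to C9, and O8 is bound to both C2 and C4. C1 and C5 share the double bond of the carbocycle, and each bears one hydrogen.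

What sits at the reacting atoms? C9 bears no hydrogen: its four bonds go to C1, C2, the methine carbon and the carbonyl carbon of a methyl ester group. The methine carbon next to C9 bears a methylamide group. C4 bears one hydrogen beside its bonds to O8, C5 and the methylene carbon.

What is new in the products? C9-C1 rises to a double bond, C5-C4 rises to a double bond, and C1-C5 drops to a single bond. The carbocycle is now a cyclohexadiene, with the ester group on C9 and one hydrogen on C4. O8-C2 rises to a double bond, and C2 with its two oxygens makes up carbon dioxide.

The class here is one where one molecule passes through the saddle point; the barriers stand above the reactant at its lowest located minimum, and B3LYP-D3(BJ)/def2-SVP, gas phase, supplied energies, geometries and harmonic frequencies. A barrier with zero-point energy is the electronic barrier plus the change in the energy that vibrations retain at absolute zero. This step has an electronic barrier of 28.7 kcal/mol; with zero-point energy it stands at 26.2 kcal/mol: a correction of -2.5 kcal/mol. A median correction of -2.6 kcal/mol comes from 413 counted steps of the class; the range -2.7 kcal/mol to -2.4 kcal/mol covers four of five; the step told here lies inside that range. The rule to carry over: electronic barrier less 2.6 kcal/mol gives the barrier with zero-point energy, within 0.2 kcal/mol for at least four in five counted steps. Applied here the rule yields 26.1 kcal/mol, the calculation 26.2 kcal/mol; that leaves 0.1 kcal/mol, which is inside the margin. On the same geometries the more reliable ωB97M-V/def2-TZVP gives this step an electronic barrier of 35.9 kcal/mol.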